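`Clc1ccccc1[C:3]([CH:6]=[C:10]=[O:4])=[O:8].[CH:9]#[CH:1]`

Start with what the drawing shows. C3 carries a benzene ring with a chlorine on the ring carbon beside the point of attachment, and C3 is double-bonded to O8. Its other neighbour is C6, a carbon with one hydrogen, double-bonded to C10, and C10 is double-bonded to O4. The ketene unit thus stands directly beside the ketone. The partner is acetylene, C9 triple-bonded to C1, with one hydrogen on each carbon.

The reaction as drawn is `Clc1ccccc1[C:3]([CH:6]=[C:10]=[O:4])=[O:8].[CH:9]#[CH:1]>>Clc1ccccc1-[c:3]1[cH:6][c:10](=[O:4])[cH:1][cH:9][o:8]1`. Two bonds form, O8-C9 and C10-C1. O8-C3 drops to a single bond, C3-C6 rises to a double bond, C6-C10 drops to a single bond, and C9-C1 drops to a double bond. The product has a six-membered ring with one oxygen in it. The step drawn here, read from left to right, is a [4+2] cycloaddition of an alpha-oxoketene with an alkyne to a 4H-pyran-4-one.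

What has to be known now? How high is the saddle point between these structures, in which kind of energy, and counted from where? Can one number stand for all of that?

The terms of the count have to be fixed first: unless something else is named, an energy here is an electronic energy at ωB97M-V/def2-TZVP on geometries from B3LYP-D3(BJ)/def2-SVP in the gas phase, and a barrier is counted from the separated molecules. On that footing the step has a 22.5 kcal/mol barrier in electronic energy above the separated molecules at ωB97M-V/def2-TZVP//B3LYP-D3(BJ)/def2-SVP in the gas phase.

What changes once zero-point energy is counted? The saddle point then carries a 23.7 kcal/mol barrier in electronic energy with zero-point energy above the separated molecules at ωB97M-V/def2-TZVP//B3LYP-D3(BJ)/def2-SVP in the gas phase.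

Enthalpy is the next question. The enthalpy of activation is the heat taken up at constant pressure in going from the starting point to the saddle point. For this step the calculation places it as a 22.8 kcal/mol barrier in enthalpy above the separated molecules at ωB97M-V/def2-TZVP//B3LYP-D3(BJ)/def2-SVP in the gas phase. Going from electronic energy to enthalpy at B3LYP-D3(BJ)/def2-SVP in the gas phase moves the barrier, counted from the separated molecules, by 0.3 kcal/mol, which counts as about the same.

And free energy? Here the step shows a 33.8 kcal/mol barrier in free energy (harmonic, 1 atm) above the separated molecules at ωB97M-V/def2-TZVP//B3LYP-D3(BJ)/def2-SVP in the gas phase.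

Does the treatment of the low modes matter? With them handled after Grimme, the step has a 34.1 kcal/mol barrier in free energy (low modes after Grimme, 1 atm) above the separated molecules at ωB97M-V/def2-TZVP//B3LYP-D3(BJ)/def2-SVP in the gas phase.

The standard state is still open. The same saddle point carries a 31.9 kcal/mol barrier in free energy (harmonic, 1 M) above the separated molecules at ωB97M-V/def2-TZVP//B3LYP-D3(BJ)/def2-SVP in the gas phase. With the low modes after Grimme it carries a 32.2 kcal/mol barrier in free energy (low modes after Grimme, 1 M) above the separated molecules at ωB97M-V/def2-TZVP//B3LYP-D3(BJ)/def2-SVP in the gas phase.

All of these count from the separated molecules. Where else can the count begin? The two partners also form a complex, and from there the step has a 25.7 kcal/mol barrier in electronic energy above the complex of the two partners at ωB97M-V/def2-TZVP//B3LYP-D3(BJ)/def2-SVP in the gas phase. In free energy, the same complex gives a 28.3 kcal/mol barrier in free energy (low modes after Grimme, 1 atm) above the complex of the two partners at ωB97M-V/def2-TZVP//B3LYP-D3(BJ)/def2-SVP in the gas phase.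

How far apart do the two zeros lie? Counted from the complex of the two partners the barrier in electronic energy at B3LYP-D3(BJ)/def2-SVP in the gas phase is 5.3 kcal/mol higher than counted from the separated molecules. Keep basis-set superposition in mind: with a double-zeta basis, partners that sit close use each other's basis functions, so the complex and the saddle point both come out a few kcal/mol too low relative to the separated molecules.

Where does the step lead? The calculation finds a -54.0 kcal/mol reaction energy in electronic energy between the minima at the two ends of the path at ωB97M-V/def2-TZVP//B3LYP-D3(BJ)/def2-SVP in the gas phase. The step also has a -58.8 kcal/mol reaction energy in electronic energy between the minima at the two ends of the path at B3LYP-D3(BJ)/def2-SVP in the gas phase.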